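`C[N+:1]([C-:3](c1ccc(F)cc1)[CH:9]=[CH2:8])=[CH2:7]`

The question is which bonds change in this step, between which labelled atoms, and what stands at those atoms. On N1 of the reactant `C[N+:1]([C-:3](c1ccc(F)cc1)[CH:9]=[CH2:8])=[CH2:7]` sit a methyl group and the methylene carbon C7, and the neighbouring C3 bears a para-fluorophenyl group and the vinyl group made up of C9 and C8. N1 carries the formal positive charge and C3 the formal negative charge. The full step is drawn as `C[N+:1]([C-:3](c1ccc(F)cc1)[CH:9]=[CH2:8])=[CH2:7]>>C[N:1]1[C:3](c2ccc(F)cc2)=[CH:9][CH2:8][CH2:7]1`. The step drawn here, read from left to right, is a 1,5-electrocyclisation of a C-vinyl azomethine ylide. C7 and C8 are both methylene ends, C7 on N1 and C8 on C9, and the new bond C7-C8 forms between them. C7 is doubly bonded to N1 in the reactant, and N1-C7 drops to a single bond. C9-C8 also drops to a single bond, and C3-C9 rises to a double bond. The product `C[N:1]1[C:3](c2ccc(F)cc2)=[CH:9][CH2:8][CH2:7]1` has a five-membered ring of N1, C3, C9, C8 and C7 and carries no formal charge. The zero of every barrier is the reactant at its lowest located minimum; every structure stays as optimised in the gas phase; a solvent model changes the energy alone; one level serves throughout, B3LYP-D3(BJ)/def2-SVP, and the energies are electronic. This step's barrier is 10.6 kcal/mol in a conductor-like polarizable continuum model of acetonitrile and 10.0 kcal/mol in the SMD (solvation model based on density) continuum model of acetonitrile, a shift of -0.6 kcal/mol with the change of model. Taking the 169 counted steps of the class together, eight of ten shifts lie from -0.6 kcal/mol to -0.3 kcal/mol, around a median of -0.5 kcal/mol; this step, itself counted, lies at the lower edge of that span. If a further step of this class is in question, the barrier in the conductor-like model of acetonitrile less 0.5 kcal/mol serves as the estimate of the one in the SMD model of acetonitrile; that estimate has a margin of 0.2 kcal/mol, the span's greatest distance from the median; the margin tells how well the one model's barrier can stand in for the other's, nothing on either model's accuracy. For the step at hand, 10.6 kcal/mol less 0.5 kcal/mol gives 10.1 kcal/mol; the barrier computed in the SMD model of acetonitrile is 10.0 kcal/mol; the gap, 0.1 kcal/mol, lies inside the margin; the barrier in the conductor-like model of acetonitrile, left as it is, lies 0.6 kcal/mol from the value computed in the SMD model of acetonitrile.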